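`[N-:8]=[N+:6]=[O:1].C/[CH:4]=[CH:9]\CC#N>>C[C@@H:4]1[N:8]=[N:6][O:1][C@@H:9]1CC#N`

`[N-:8]=[N+:6]=[O:1].CCC(=O)/[CH:9]=[CH:4]\C>>CCC(=O)[C@@H:9]1[O:1][N:6]=[N:8][C@@H:4]1C`

One class holds both reactions shown: taken from left to right as drawn, either one is a 1,3-dipolar cycloaddition of nitrous oxide to an alkene.

The reacting atoms are the same in both reactions. In the cyanomethyl member and in the propanoyl member alike, the left-hand side holds two separate molecules: nitrous oxide, with the atom chain N8, N6, O1, and an open-chain alkene whose double bond joins C4 and C9. The right-hand side of each holds one molecule, with a ring of five atoms that runs O1, N6, N8, C4, C9. That ring contains two bonds absent from the left-hand side: O1-C9 and N8-C4 are new. O1-N6 and C9-C4, each double on the left-hand side, drop to a single bond. The one changed group stands on C9, an atom whose bonds change, on both sides of each reaction. On the left-hand side it is attached to an alkene carbon; on the right-hand side it is attached to a ring carbon bonded to O1. In the cyanomethyl member the group is a methylene carrying a cyano group: the methylene carbon is bonded to C9, and the cyano group lies one atom away. In the propanoyl member the group is a carbonyl carrying an ethyl group, with the carbonyl carbon bonded to C9.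

The reaction energies compared come from the single level B3LYP-D3(BJ)/def2-SVP, for the gas phase; one definition serves both members: right-hand side less left-hand side, taken between the separate, relaxed molecules of the two sides; the four numbers rest on the structures optimised at B3LYP-D3(BJ)/def2-SVP, on which the harmonic frequencies are computed at the same level; which member has the lower, that is the more negative, reaction energy is said only for differences above 1.0 kcal/mol; in the zero-point-corrected energy each molecule's electronic energy is raised by the zero-point energy of its harmonic vibrations.

In electronic energy the cyanomethyl member shows a reaction energy of -8.9 kcal/mol, the propanoyl member one of -5.5 kcal/mol; the difference comes to 3.4 kcal/mol, and the lower value belongs to the cyanomethyl member.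

The reaction energies in the zero-point-corrected energy are -5.7 kcal/mol (the cyanomethyl member) and -2.6 kcal/mol (the propanoyl member); the two differ by 3.1 kcal/mol, with the cyanomethyl member the lower.

The propanoyl member's reaction energy less the cyanomethyl member's equals the energy of an exchange on paper, in which the propanoyl member's reaction runs forwards and the cyanomethyl member's backwards.

On going from electronic energy to the zero-point-corrected energy the reaction energy of the cyanomethyl member shifts by +3.2 kcal/mol, the one of the propanoyl member by +2.9 kcal/mol: the difference goes from +3.4 kcal/mol to +3.1 kcal/mol, a change of 0.3 kcal/mol.

In this class, where 242 pairs of 211 reactions are counted, one reaction energy shifts by 3.2 kcal/mol and a pair's difference by 0.2 kcal/mol (median sizes); in eight pairs out of ten the difference changes by 0.3 kcal/mol at most; for the 177 pairs that can be ranked in electronic energy, the ranking in the zero-point-corrected energy is the same in 172, reversed in none and too close to call in 5; the pairs counted for the class include this pair.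

If a further pair from the class is to be judged, carry the difference in electronic energy over unchanged; eight times out of ten the difference in the zero-point-corrected energy lies within 0.3 kcal/mol of that; in 172 of the 177 ranked pairs the lower member stays the same; a difference changes by 0.2 kcal/mol in the median, a reaction energy on its own shifts by 3.2 kcal/mol: at least twice as much; the counts compare one setting with the other and give no verdict on the harmonic treatment.

For this pair the rule is off by 0.3 kcal/mol, a miss within the 0.3 kcal/mol that covers eight pairs in ten; in electronic energy as in the zero-point-corrected energy, the lower reaction energy belongs to the cyanomethyl member.

How often such an estimate holds was counted on some computed cases of the class; for further cases it may hold less often.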